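`N#CCC1CC[C:9](=[O+:2][O-:1])CC1`

Start with the bonds that have to be made and broken, C9-O1 and C9-O2, and read them on the reaction as drawn: `N#CCC1CC[C:9](=[O+:2][O-:1])CC1>>N#CCC1CC[C:9]2(CC1)[O:2][O:1]2`. The step drawn here, read from left to right, is a closure of a carbonyl oxide to a dioxirane. What do you have on the left? A six-membered carbon ring, with C9 as one of its members. C9 carries no hydrogen, and its two ring neighbours are methylene groups. Outside the ring, C9 is double-bonded to O2, and O2 is singly bonded to O1. Where are the formal charges? O2 bears the positive one and O1 the negative one. And where is the cyano group? It ends a methylene arm on the ring carbon opposite C9, with two ring methylene groups on each side between that carbon and C9. Now the change itself: what happens at the reacting atoms? The terminal oxygen O1 turns onto C9, and C9-O1 forms. C9-O2 drops to a single bond. What is new on the right? A three-membered ring of C9, O1 and O2, joined to the carbon ring at C9 alone, and neither oxygen bears a formal charge. Harmonic frequencies, geometries and energies all come from B3LYP-D3(BJ)/def2-SVP, gas phase; both barriers are heights above the reactant at its lowest located minimum; throughout this class one molecule passes through the saddle point. Zero-point energy is what a molecule's vibrations keep at absolute zero; a barrier takes in its change from starting point to saddle point. The electronic barrier of this step, 21.6 kcal/mol, becomes 21.1 kcal/mol with zero-point energy: the correction amounts to -0.5 kcal/mol. The class is counted over 32 steps: their median correction is -0.9 kcal/mol, and four in five of them fall between -1.4 kcal/mol and -0.7 kcal/mol; the step told here lies over that range. A margin of 0.5 kcal/mol around the electronic barrier less 0.9 kcal/mol took in at least four in five of these steps: keep it for a further step. The rule's answer for this step is 20.7 kcal/mol, the calculated barrier 21.1 kcal/mol; they part by 0.4 kcal/mol: inside the margin; the margin is the greater distance from the median to an end of the range, so a step past the end nearer the median may still fall inside it.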